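What changes in the step `C=[N:9][CH2:8][C:1](C)(N)[O:4]C>>C=[N:9][C:1](C)(N)[CH2:8][O:4]C`, and how is its barrier to be read? The ring of atoms in which the bonds change holds four atoms at the saddle point: C1, O4, C8 and N9. A carbon-nitrogen bond forms, a carbon-oxygen bond forms, a carbon-nitrogen bond breaks and a carbon-oxygen bond breaks: this pattern the step shares with the other members of its class, steps that start from one molecule, all from two public data sets, all recomputed at one level. Of a structure only the changing bonds, and which of them have an atom in common, decide on membership; 9 non-hydrogen atoms is the largest member's size. The reactant is a neutral open chain. At one end a terminal methylene group is double-bonded to N9, and N9 also has a single bond to C8, a methylene carbon with two hydrogens. C8 is attached to C1, a carbon with no hydrogen, whose other three partners are a methyl group, an amino group and O4. The amino nitrogen bears two hydrogens. O4 is the oxygen of a methoxy group, with a methyl group as its second partner. At C1, C1-O4 breaks and C1-N9 forms; at C8, C8-N9 breaks and C8-O4 forms. What is new in the product, an isomer of the reactant, is a C1 that bears N9 beside its methyl and amino groups, and a C8 that bears O4 beside its two hydrogens. The two barriers are taken from the minimum at the reactant end of the path; one level serves throughout, B3LYP-D3(BJ)/def2-SVP, for geometries and harmonic frequencies too; free energies are for an ideal gas at 1 atm, 298.15 K; in this class one molecule passes through the saddle point. A free energy of activation holds more than the electronic barrier: the changes in zero-point energy and thermal enthalpy, and the entropy change times minus the temperature. This step's barrier: 76.5 kcal/mol in electronic energy, 72.5 kcal/mol in free energy; the correction is -4.0 kcal/mol. Taken alone the entropy term amounts to -0.6 kcal/mol; with one molecule, translation is kept and rotation nearly so, and what changes is vibration. Over 104 counted steps of the class: a median correction of -4.1 kcal/mol, -5.5 kcal/mol to -2.4 kcal/mol for four in five; this step's correction lies inside that range. With 4.1 kcal/mol taken off, the electronic barrier met the barrier in free energy within 1.7 kcal/mol in at least four of five counted steps; the same serves for a further step of the class. 76.5 kcal/mol less 4.1 kcal/mol leaves 72.4 kcal/mol; computed: 72.5 kcal/mol; the gap, 0.1 kcal/mol, lies inside the margin.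

How often such an estimate holds was counted on some computed cases of the class; for further cases it may hold less often.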